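`[H]/N=[C:4](\C[O:7][CH3:3])[N:5](C)C`

Two bonds carry this rearrangement: C3-N5 forms and C3-O7 breaks. The whole step, with labels on the reacting atoms, is `[H]/N=[C:4](\C[O:7][CH3:3])[N:5](C)C>>[H]/N=[C:4](\C[O-:7])[N+:5](C)(C)[CH3:3]`. In the reactant `[H]/N=[C:4](\C[O:7][CH3:3])[N:5](C)C` the methyl carbon C3 is bonded to the ether oxygen O7. O7 is joined through a methylene group to the amidine carbon C4, and C4 bears the dimethylamino nitrogen N5 as well as the imine nitrogen. The methyl group therefore travels within one molecule, from O7 to N5. In the product `[H]/N=[C:4](\C[O-:7])[N+:5](C)(C)[CH3:3]` the nitrogen N5 carries three methyl groups and a formal positive charge, while O7 is left as an alkoxide with a formal negative charge. The drawn structures thus turn a neutral molecule into one with two separated formal charges.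

The atoms that take part are C3, O7, the methylene carbon, C4 and N5, so the reacting atoms form a ring of five atoms at the transition state. C3 has to keep contact with the oxygen that it leaves and with the nitrogen that it joins, inside this ring.

Several things are open. How high does the energy stand along the way? Where on the path does the transition state lie? Do the two bonds change in one go or in separate stages? How long are the two bonds to C3 at the top of the path?

Two conventions are needed for the answers. For the energies, energies are given in electronic energy at B3LYP-D3(BJ)/def2-SVP in the gas phase, unless something else is named, and a barrier is counted from the minimum at the reactant end of the path. For the bonds, bond orders are Wiberg bond orders in the IAO basis.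

The place to begin is the reactant end of the path, with attention on C3 and its two partners. The calculation gives the following position there: 2% into the stretch of the path in which the bonds change, the electronic energy at B3LYP-D3(BJ)/def2-SVP in the gas phase stands at 33.0 kcal/mol above the minimum at the reactant end of the path; C3-N5 is 2.43 Å long (bond order 0.03), C3-O7 is 1.62 Å long (0.90).

The next thing to look at is the way in which the changes are spread over the path. According to the calculation, along the path the bonds change in one stage. For each bond the calculation also marks a midpoint. On the side of the oxygen, C3-O7 reaches half of its change at 54% of the stretch of the path in which the bonds change. On the side of the nitrogen, C3-N5 reaches half of its change at 63% of that stretch.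

Now the top of the path. The calculation finds that the transition state lies at 63% of that stretch, and judged by how far the bond changes have come, the transition state is central. What matters in the molecule at this place is how C3 is held between O7 and N5, in distance and in bond order. In the calculation, 63% into the stretch of the path in which the bonds change, the electronic energy at B3LYP-D3(BJ)/def2-SVP in the gas phase stands at 77.5 kcal/mol above the minimum at the reactant end of the path; C3-N5 is 2.03 Å long (bond order 0.47), C3-O7 is 2.14 Å long (0.41).

What remains is the height of the step as a whole, given at the level of the geometry and then at a second level on the same geometry. The path's own profile yields a barrier of 77.5 kcal/mol in electronic energy above the minimum at the reactant end of the path at B3LYP-D3(BJ)/def2-SVP in the gas phase. The single-point calculation gives a barrier of 79.2 kcal/mol in electronic energy above the minimum at the reactant end of the path at ωB97M-V/def2-TZVP//B3LYP-D3(BJ)/def2-SVP in the gas phase.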